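Study notes, one step. The forecaster had the structures, the bonds that change, the level, the medium and the question, and it had no number from the calculation: no energy, no length, no charge.

The step as drawn: `C[Si](C)(C)[c:3]1[cH:8][cH:1]o[cH:4]1.FC(F)[CH:7]=[O:6]>>C[Si](C)(C)[C:3]1=[CH:8][C@@H:1]2O[C@H:4]1[O:6][C@@H:7]2C(F)F`. The step drawn here, read from left to right, is a hetero-Diels-Alder reaction of a diene with a heterodienophile. Partner A is `C[Si](C)(C)[c:3]1[cH:8][cH:1]o[cH:4]1`, which bears C1, C3, C4 and C8, and partner B is `[O:6]=[CH:7]C(F)F`, which bears O6 and C7.

Reading the drawing first. Partner A is a five-membered ring with its oxygen between C1 and C4, and the trimethylsilyl group stands on C3, right next to C4. C8 links C1 and C3. Partner B carries a difluoromethyl group on the carbonyl carbon C7. C1-C7 and C4-O6 are the two new bonds, so C1 and C4 become bridgeheads, linked through the old ring oxygen, through C8 and C3, and through C7 and O6. In the drawn product C8-C3 rises to a double bond, C1-C8 drops to a single bond, C3-C4 drops to a single bond and C7-O6 drops to a single bond.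

Now the forecast. The forecaster judged partner A a poor diene because it would have to surrender the stabilisation of its ring. It thought the aldehyde carbonyl a reluctant two-atom partner. It expected both features to cost energy at the barrier, even with the difluoromethyl group lowering the empty orbital of the carbonyl. The forecaster inferred its barrier figure from these costs. For the geometry, the forecaster reasoned that the carbonyl carbon C7 would be the electrophilic site and that C1 would be the nucleophilic one. It expected C1-C7 to be short at the transition state, and it expected C4-O6 to stay long, more a nascent interaction than a bond. The forecaster assumed a product close to thermoneutral. It concluded that the transition state would lie late for C1-C7 while the long C4-O6 would keep the overall geometry central.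

On to the calculation, which locates a saddle point with a single imaginary frequency of 449i cm-1. How long are the new bonds there? The optimised structure has C1-C7 at 1.84 Å at the transition state. The forecast of 2.05 Å for C1-C7 was 0.21 Å too long. The same structure has C4-O6 at 2.03 Å. The forecast of 2.45 Å for C4-O6 was 0.42 Å too long. At the other end of the path stand C1-C7 at 1.57 Å at the product end of the path and C4-O6 at 1.46 Å.

Next, how far have the bonds come? Bond orders are Wiberg bond orders in the IAO basis and charges are IAO charges, at B3LYP-D3(BJ)/def2-SVP. The saddle point carries a bond order of 0.61 for C1-C7 at the transition state and a bond order of 0.36 for C4-O6. In the old ring the computed values are a bond order of 1.59 for C8-C3, a bond order of 1.18 for C1-C8 and a bond order of 1.23 for C3-C4, and the carbonyl has a bond order of 1.33 for C7-O6. C1-C7 has made 65% of its change in bond order, and C4-O6 has made 39% of its change in bond order. The two forming bonds have made 52% of their change in bond order on average. Regarding the overall look of the saddle point, the blind forecast that the transition state would be central holds: the saddle point is central. Along the path the bonds change in one stage. In the imaginary mode itself, C1-C7 makes up 52% of the stretching of the two forming bonds in the imaginary mode, and C4-O6 makes up 48% of the stretching of the two forming bonds in the imaginary mode.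

What about charge? Partner A has given up 0.34 e of charge at the transition state, and partner B has taken up 0.34 e of charge at the transition state. For the carbonyl oxygen the path runs from O6 with a charge of -0.35 e at the reactant end of the path to O6 with a charge of -0.50 e at the transition state. For the carbonyl carbon it runs from C7 with a charge of 0.23 e at the reactant end of the path to C7 with a charge of 0.09 e at the transition state.

Then the energies. Unless something else is named, barriers are counted from the separated molecules and given in enthalpy, in the gas phase, at ωB97M-V/def2-TZVP//B3LYP-D3(BJ)/def2-SVP. The orbitals give a frame: partner A has the HOMO of partner A at -6.3 eV at B3LYP-D3(BJ)/def2-SVP, and partner B has the LUMO of partner B at -1.9 eV at B3LYP-D3(BJ)/def2-SVP. Across the pair, the gap from the HOMO of partner A to the LUMO of partner B at B3LYP-D3(BJ)/def2-SVP, 4.4 eV, is smaller than the gap from the HOMO of partner B to the LUMO of partner A at B3LYP-D3(BJ)/def2-SVP, 8.1 eV. Distortion is the next cost: the electronic distortion energy of partner A at B3LYP-D3(BJ)/def2-SVP in the gas phase, 29.2 kcal/mol, is larger than that of partner B, 20.6 kcal/mol. Against that stands an electronic interaction energy of -36.3 kcal/mol between the two distorted partners at the transition state at B3LYP-D3(BJ)/def2-SVP in the gas phase. The step as a whole comes with a -2.4 kcal/mol reaction energy in enthalpy between the separate, relaxed molecules of the two sides at ωB97M-V/def2-TZVP//B3LYP-D3(BJ)/def2-SVP in the gas phase. Finally the climb itself: the barrier in enthalpy above the separated molecules in the gas phase, always with the saddle point and the minima on both sides as optimised at B3LYP-D3(BJ)/def2-SVP, comes to 14.4 kcal/mol at B3LYP-D3(BJ)/def2-SVP, 19.0 kcal/mol at B3LYP-D3(BJ)/def2-TZVP, 18.2 kcal/mol at M06-2X/def2-TZVP, 14.0 kcal/mol at PBE0-D3(BJ)/def2-TZVP and 17.1 kcal/mol at ωB97M-V/def2-TZVP. The blind forecast of 26.0 kcal/mol for the barrier in enthalpy above the separated molecules at ωB97M-V/def2-TZVP//B3LYP-D3(BJ)/def2-SVP in the gas phase was 8.9 kcal/mol too high.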